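Let us start with what is drawn on the board. One partner is `CC(=O)[CH:1]=[N+:4]=[N-:6]`: C1 carries an acetyl group and one hydrogen, and it is joined to N4, which is joined to the terminal N6. N4 is drawn with a positive formal charge and N6 with a negative one. The other partner is `CS[CH:8]=[CH2:3]`: C8 carries a methylthio group, and C3 is a plain methylene end.

In the product `CS[C@H:8]1[C@H:1](C(C)=O)[N:4]=[N:6][CH2:3]1` we see two new bonds. C1-C8 forms, and N6-C3 forms. That places the acetyl-bearing carbon next to the sulfur-bearing carbon, and the terminal nitrogen on the methylene carbon. Along the way C1-N4 drops to a single bond, and C8-C3 drops to a single bond as well. At the saddle point the reacting atoms form a ring of five atoms, with the acetyl carbonyl group s-cis to the C1-N4 bond.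

Now we need energies, and first a convention for them: the level is B3LYP-D3(BJ)/def2-SVP in the gas phase and the energies are given in electronic energy, unless something else is named; a barrier is counted from the separated molecules. How high is the climb to this saddle point, and what comes back on the product side? The optimisation yields a 15.7 kcal/mol barrier in electronic energy above the separated molecules at B3LYP-D3(BJ)/def2-SVP in the gas phase. For the whole step we obtain a reaction energy in electronic energy between the separate, relaxed molecules of the two sides at B3LYP-D3(BJ)/def2-SVP in the gas phase that comes to -27.0 kcal/mol.

The saddle point and the minima on both sides stay as optimised there, and every further level is a single point on them. What does each one say of the same step? We take them one name at a time.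

We write down an 18.6 kcal/mol barrier in electronic energy above the separated molecules at M06-2X/def2-SVP//B3LYP-D3(BJ)/def2-SVP in the gas phase. Against the geometry's own level, going from B3LYP-D3(BJ)/def2-SVP to M06-2X/def2-SVP//B3LYP-D3(BJ)/def2-SVP, in electronic energy in the gas phase, raises the barrier, counted from the separated molecules, by 3.0 kcal/mol. Beside it stands a reaction energy in electronic energy between the separate, relaxed molecules of the two sides at M06-2X/def2-SVP//B3LYP-D3(BJ)/def2-SVP in the gas phase that comes to -31.8 kcal/mol.

Next on the board is a 14.5 kcal/mol barrier in electronic energy above the separated molecules at PBE0-D3(BJ)/def2-SVP//B3LYP-D3(BJ)/def2-SVP in the gas phase. Here going from B3LYP-D3(BJ)/def2-SVP to PBE0-D3(BJ)/def2-SVP//B3LYP-D3(BJ)/def2-SVP, in electronic energy in the gas phase, lowers the barrier, counted from the separated molecules, by 1.2 kcal/mol. The step as a whole has a reaction energy in electronic energy between the separate, relaxed molecules of the two sides at PBE0-D3(BJ)/def2-SVP//B3LYP-D3(BJ)/def2-SVP in the gas phase that comes to -35.0 kcal/mol.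

The remaining level also changes the basis set, and it returns a 22.5 kcal/mol barrier in electronic energy above the separated molecules at ωB97X-D/def2-TZVP//B3LYP-D3(BJ)/def2-SVP in the gas phase. With it comes a reaction energy in electronic energy between the separate, relaxed molecules of the two sides at ωB97X-D/def2-TZVP//B3LYP-D3(BJ)/def2-SVP in the gas phase that comes to -28.1 kcal/mol. As for the shift, going from B3LYP-D3(BJ)/def2-SVP to ωB97X-D/def2-TZVP//B3LYP-D3(BJ)/def2-SVP, in electronic energy in the gas phase, raises the barrier, counted from the separated molecules, by 6.9 kcal/mol.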